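Which bonds change in the step `n1[c:5](n2c(Br)c(Br)nc2c(-c2cccc(c2)N)n1)[O-:9].C[CH2:7][Br:1]>>[CH2:7](C)[O:9][c:5]1nnc(c2n1c(c(n2)Br)Br)-c1cc(N)ccc1.[Br-:1]`, what do they look like at the saddle point, and how large is the barrier?

In the substrate, O9 carries the formal negative charge and sits on C5, a ring carbon bonded to a ring nitrogen on each side. The ring is six-membered and shares a bond with a five-membered ring that bears two bromine atoms; an aminophenyl group sits on the six-membered ring. In the bromoethane, C7 is a methylene carbon that carries Br1 and a methyl group. Two bonds change as drawn: O9-C7 forms and C7-Br1 breaks. What happens here is a substitution of halide by an aryloxide.

The forecaster reasoned that the charge on O9 would spread over the fused rings. It reasoned that this would make O9 a weak nucleophile. The forecaster judged that the electronic energy of the transition state would lie slightly above the isolated molecules. It reasoned that joining two species into one would add a free-energy cost. The forecaster argued that so poor a donor would need a short forming bond to expel bromide. The forecaster expected C7-Br1 to be stretched past its normal length. It expected O9-C7 to stay longer than a finished carbon-oxygen single bond.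

The calculation shows C7-Br1 at 1.98 Å at the reactant end of the path and O9-C7 measuring 1.48 Å in the path's last minimum. The saddle point itself shows 1.97 Å for O9-C7 and 2.57 Å for C7-Br1 in the transition structure. On the forming bond, the forecast of 2.00 Å for O9-C7 ended up 0.03 Å too long. The forecast of 2.40 Å for C7-Br1 lay 0.17 Å too short. GFN2-xTB yielded charges and Wiberg bond orders. The two bonds in this structure carry an O9-C7 bond order of 0.32 in the transition state and a C7-Br1 bond order of 0.49.

Which partner gives electrons? The substrate has given up charge at the saddle point, and the bromoethane has taken up charge at the saddle point.

How high is the step? The source of the energies and geometries is OrbMol v2, a neural network potential. Values are gas-phase free energy (Grimme's treatment of low modes, at 298 K and 1 atm), counted from the separated molecules, where nothing else is named. The step has a 25.4 kcal/mol barrier. The blind guess of 17.0 kcal/mol for the barrier proved 8.4 kcal/mol too low. On the product side stands a 16.7 kcal/mol reaction energy, between the separated, relaxed molecules of both sides. The barrier rests on one initial conformer. The potential stands in for ωB97M-V with def2-TZVPD. The uphill reaction energy belongs to the gas phase, where nothing solvates the small halide ion; in a polar solvent such an alkylation as a rule runs downhill.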